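Two bonds have to form in `[CH:9]#[N+:4][S-:7].c1coc([C:2]2=[CH:5]CCC2)c1>>c1coc([C@@:2]23CCC[C@@H:5]2[CH:9]=[N:4][S:7]3)c1`: C9-C5 and S7-C2. Alongside them, C5-C2 drops to a single bond, and C9-N4, drawn triple in the reactant, ends up drawn double. The step drawn here, read from left to right, is a 1,3-dipolar cycloaddition of a nitrile sulfide to an alkene. Partner A is `[CH:9]#[N+:4][S-:7]`, which bears N4, S7 and C9, and partner B is `[CH:5]1=[C:2](c2ccco2)CCC1`, which bears C2 and C5.

The alkene of partner B lies in a five-membered carbon ring, with a furan ring on one alkene carbon. That carbon is C2, so S7 has to bond to the substituted end, while C5 bears a hydrogen and takes C9. C9 carries one hydrogen; S7 has the formal negative charge and N4 the formal positive one. The furan ring and the three ring methylenes come through as drawn.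

Open points for me: do the two new bonds grow at one pace, or does one run ahead? Is there an intermediate on the way? Which partner gives up electrons? What does it cost to bend each into shape?

Start with the path. The path runs in one stage. The optimised transition state has 2.16 Å for C9-C5 and 3.17 Å for S7-C2 at the transition state. Compare the finished ring: a C9-C5 distance of 1.51 Å at the product end of the path and an S7-C2 distance of 1.90 Å.

How far has each bond come? Bond orders are Wiberg bond orders in the IAO basis and charges are IAO charges, at B3LYP-D3(BJ)/def2-SVP. The bond order of S7-C2 at the transition state, 0.14, is smaller than that of C9-C5, 0.31. C9-C5 has covered 31% of the way to its product bond order at the transition state, and S7-C2 has covered 16% of the way to its product bond order. Along the path C9-C5 changes before S7-C2. The two old bonds appear as C9-N4 with a bond order of 2.23 at the transition state and C5-C2 with a bond order of 1.51. The two forming bonds have made 23% of their change in bond order on average, and the transition state is early.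

Now the electrons. Partner B has given up 0.07 e of charge at the transition state, and partner A has taken up 0.07 e of charge at the transition state.

How high is the climb? Barriers are counted from the separated molecules; unless something else is named they are given in electronic energy, in the gas phase, at PBE0-D3(BJ)/def2-TZVP//B3LYP-D3(BJ)/def2-SVP. The calculation gives a 4.5 kcal/mol barrier in electronic energy above the separated molecules at PBE0-D3(BJ)/def2-TZVP//B3LYP-D3(BJ)/def2-SVP in the gas phase.

Now the bending cost. The electronic distortion energy of partner A at B3LYP-D3(BJ)/def2-SVP in the gas phase, 10.5 kcal/mol, is larger than that of partner B, 4.7 kcal/mol. The 10.5 kcal/mol of electronic energy to distort partner A, the 4.7 kcal/mol of electronic energy to distort partner B and the electronic interaction energy of -12.8 kcal/mol between them add up to the barrier of 2.4 kcal/mol in electronic energy above the separated molecules at B3LYP-D3(BJ)/def2-SVP in the gas phase.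

Where does the step end? It lands at a reaction energy in electronic energy between the separate, relaxed molecules of the two sides at PBE0-D3(BJ)/def2-TZVP//B3LYP-D3(BJ)/def2-SVP in the gas phase that comes to -49.9 kcal/mol.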